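In `COC(=O)[N:7]=[N+:8]=[N-:5]`, N7 carries the methoxycarbonyl group, and the chain of three nitrogens runs from N7 through N8 to N5, which has no substituent. In `[CH2:6]=[C:4](C)C(C)=O`, C4 bears a methyl group and an acetyl group, while C6 is a methylene end. The reaction as drawn is `COC(=O)[N:7]=[N+:8]=[N-:5].CC(=O)[C:4](C)=[CH2:6]>>COC(=O)[N:7]1[N:8]=[N:5][CH2:6][C@@:4]1(C)C(C)=O`. The step drawn here, read from left to right, is a 1,3-dipolar cycloaddition of an azide to an alkene. N7-C4 and N5-C6 are the new bonds, and the product has a five-membered ring with the methyl and acetyl groups both on C4. N7-N8 drops to a single bond, and C4-C6 drops to a single bond. At the saddle point the reacting atoms form a ring of five atoms, and the carbonyl group on C4 is s-cis: its oxygen lies on the same side of its bond to C4 as the double bond C4-C6.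

The saddle point and the minima on both sides were optimised at B3LYP-D3(BJ)/def2-SVP, and each further level named here is a single point on those geometries. What are the barrier and the reaction energy at the geometry's own level, and how far does each number differ from one level to the next? The setting, unless another is named: electronic energy, B3LYP-D3(BJ)/def2-SVP, the gas phase, with a barrier measured from the separated molecules. For this step the calculation finds a barrier that comes to 11.4 kcal/mol above the separated molecules, in electronic energy at B3LYP-D3(BJ)/def2-SVP in the gas phase and a reaction energy of -28.3 kcal/mol between the separate, relaxed molecules of the two sides, in electronic energy at B3LYP-D3(BJ)/def2-SVP in the gas phase.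

What happens when the basis set is exchanged and the functional is kept? On those geometries this exchange yields a barrier that comes to 10.2 kcal/mol above the separated molecules, in electronic energy at B3LYP-D3(BJ)/6-31G(d)//B3LYP-D3(BJ)/def2-SVP in the gas phase and a reaction energy of -29.6 kcal/mol between the separate, relaxed molecules of the two sides, in electronic energy at B3LYP-D3(BJ)/6-31G(d)//B3LYP-D3(BJ)/def2-SVP in the gas phase. In electronic energy in the gas phase, the change from B3LYP-D3(BJ)/def2-SVP to B3LYP-D3(BJ)/6-31G(d)//B3LYP-D3(BJ)/def2-SVP lowers the barrier, counted from the separated molecules, by 1.2 kcal/mol.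

The next level returns to the basis set of the geometry's own level, and on the same geometries it comes out with a barrier that comes to 19.5 kcal/mol above the separated molecules, in electronic energy at B3LYP/def2-SVP//B3LYP-D3(BJ)/def2-SVP in the gas phase and a reaction energy of -19.7 kcal/mol between the separate, relaxed molecules of the two sides, in electronic energy at B3LYP/def2-SVP//B3LYP-D3(BJ)/def2-SVP in the gas phase. In electronic energy in the gas phase, the change from B3LYP-D3(BJ)/def2-SVP to B3LYP/def2-SVP//B3LYP-D3(BJ)/def2-SVP raises the barrier, counted from the separated molecules, by 8.1 kcal/mol.

Another functional on that same basis set comes next, and on those geometries the step has a barrier that comes to 16.1 kcal/mol above the separated molecules, in electronic energy at ωB97X-D/def2-SVP//B3LYP-D3(BJ)/def2-SVP in the gas phase and a reaction energy of -34.9 kcal/mol between the separate, relaxed molecules of the two sides, in electronic energy at ωB97X-D/def2-SVP//B3LYP-D3(BJ)/def2-SVP in the gas phase. In electronic energy in the gas phase, the change from B3LYP-D3(BJ)/def2-SVP to ωB97X-D/def2-SVP//B3LYP-D3(BJ)/def2-SVP raises the barrier, counted from the separated molecules, by 4.7 kcal/mol.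

Two levels remain, each with its own functional and its own basis set. On the same geometries the first of them has a barrier that comes to 18.8 kcal/mol above the separated molecules, in electronic energy at M06-2X/6-311+G(d,p)//B3LYP-D3(BJ)/def2-SVP in the gas phase and a reaction energy of -31.3 kcal/mol between the separate, relaxed molecules of the two sides, in electronic energy at M06-2X/6-311+G(d,p)//B3LYP-D3(BJ)/def2-SVP in the gas phase. In electronic energy in the gas phase, the change from B3LYP-D3(BJ)/def2-SVP to M06-2X/6-311+G(d,p)//B3LYP-D3(BJ)/def2-SVP raises the barrier, counted from the separated molecules, by 7.4 kcal/mol.

For those geometries the remaining level delivers a barrier that comes to 19.7 kcal/mol above the separated molecules, in electronic energy at ωB97M-V/def2-TZVP//B3LYP-D3(BJ)/def2-SVP in the gas phase and a reaction energy of -30.3 kcal/mol between the separate, relaxed molecules of the two sides, in electronic energy at ωB97M-V/def2-TZVP//B3LYP-D3(BJ)/def2-SVP in the gas phase. In electronic energy in the gas phase, the change from B3LYP-D3(BJ)/def2-SVP to ωB97M-V/def2-TZVP//B3LYP-D3(BJ)/def2-SVP raises the barrier, counted from the separated molecules, by 8.3 kcal/mol.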